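`COC(=O)C[C@:3]1([C:1](C)=O)[CH:9]=[CH:5][CH:4]=[CH:8]1`

The one change between the two reactions sits on C3: the (methoxycarbonyl)methyl group of `COC(=O)C[C:3]1([C:1](C)=O)[CH:9]=[CH:5][CH:4]=[CH:8]1` is exchanged for the 3-pyridyl group of `C[C:1](=O)[C:3]1(c2cccnc2)[CH:9]=[CH:5][CH:4]=[CH:8]1`. Nothing else differs. Each reactant has a ring of five carbon atoms in which C3 carries the varied group and an acetyl group, and in which C9-C5 and C4-C8 are the two double bonds, linked through C5-C4. One group joins C3 through a methylene carbon that bears the ester group; the other joins C3 through a carbon of the pyridine ring.

The step as drawn for the (methoxycarbonyl)methyl member is `COC(=O)C[C@:3]1([C:1](C)=O)[CH:9]=[CH:5][CH:4]=[CH:8]1>>COC(=O)C[C:3]1=[CH:8][CH:4]=[CH:5][C@@H:9]1[C:1](C)=O`, and for the 3-pyridyl member it is `C[C:1](=O)[C@:3]1(c2cccnc2)[CH:9]=[CH:5][CH:4]=[CH:8]1>>C[C:1](=O)[C@H:9]1[C:3](c2cccnc2)=[CH:8][CH:4]=[CH:5]1`. In both, the acetyl group moves along the ring from C3 to the neighbouring C9. C1-C3 breaks and C1-C9 forms. C3-C8 rises to a double bond, C5-C4 rises to a double bond, C9-C5 drops to a single bond and C4-C8 drops to a single bond. C9 keeps its hydrogen and now also holds the acetyl group. The varied group thus stands on an atom that gives up a bond in this step, and C1-C3 is that bond.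

What does the exchange do to the barrier? What happens at the transition state to C1-C3, the bond at the varied atom, and to C1-C9, the bond being made one ring position away? Where does each step end?

Throughout, energies are given in electronic energy at ωB97M-V/def2-TZVP//B3LYP-D3(BJ)/def2-SVP in the gas phase, unless something else is named, and a barrier is counted from the reactant at its lowest located minimum. In the calculation, going from the (methoxycarbonyl)methyl member to the 3-pyridyl member lowers the barrier in electronic energy above the reactant at its lowest located minimum at ωB97M-V/def2-TZVP//B3LYP-D3(BJ)/def2-SVP in the gas phase by 4.1 kcal/mol, from 23.0 kcal/mol to 18.9 kcal/mol. Beside this pair of barriers stands a second pair: the barrier in electronic energy above the reactant at its lowest located minimum at B3LYP-D3(BJ)/def2-SVP in the gas phase for the 3-pyridyl member, 15.5 kcal/mol, is lower than that for the (methoxycarbonyl)methyl member, 20.3 kcal/mol.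

The transition states come next, bond by bond. For the quantities used there, the bond orders are of Wiberg's kind, in the IAO basis and the charges are IAO charges, at B3LYP-D3(BJ)/def2-SVP. The group stands on C3. The bond to ask about next is C1-C3, and with it the charges on the three carbons that take part in the shift. At these atoms and this bond, the two members are about the same in the C1-C3 distance, the charge on C1, the charge on C3 and the charge on C9, all at the transition state. The optimised structures show lengths of 1.92 Å for C1-C9 and 1.93 Å for C1-C3 at the transition state of the (methoxycarbonyl)methyl member, alongside lengths of 1.98 Å for C1-C9 and 1.95 Å for C1-C3 at the transition state of the 3-pyridyl member. C1-C9 at the transition state of the (methoxycarbonyl)methyl member, 1.92 Å, and C1-C3, 1.93 Å, are about the same.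

Turning to the new bond, how far apart do C1 and C9 stand in the two saddle points? C1-C9 at the transition state of the 3-pyridyl member, 1.98 Å, is longer than that bond at the transition state of the (methoxycarbonyl)methyl member, 1.92 Å. As for the position of the saddle point along the path, the transition state is central in both members.

Each product has the varied group on C3, now a ring atom with a double bond to C8, and the acetyl group on C9. How do the two ends of the step compare with their reactants? The calculation finds that the reaction energy in electronic energy between the separate, relaxed molecules of the two sides at ωB97M-V/def2-TZVP//B3LYP-D3(BJ)/def2-SVP in the gas phase for the 3-pyridyl member, -7.8 kcal/mol, is lower than that for the (methoxycarbonyl)methyl member, -0.5 kcal/mol.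

And the C1-C9 distance at the transition state, does it go along with the barrier in this pair?

In this pair the lower barrier in electronic energy above the reactant at its lowest located minimum at ωB97M-V/def2-TZVP//B3LYP-D3(BJ)/def2-SVP in the gas phase goes with the longer C1-C9 distance at the transition state.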